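The forecaster reasoned that the borane in `C[C@@H](Oc1ccccc1)[CH:7]=[O+:4][BH3-:1]>>C[C@@H](Oc1ccccc1)[CH2:7][O:4][BH2:1]` was already bound through boron to the carbonyl oxygen, and that this should leave C7 strongly electrophilic and the hydrogens on B1 hydridic.

The step drawn here, read from left to right, is a hydride shift from boron to carbon in the Lewis adduct of a borane and a carbonyl compound.

Reading the drawing for myself: B1 is joined to O4, with a formal minus on boron and a formal plus on oxygen. C7 carries one hydrogen and the carbon that bears the methyl and phenoxy groups. H1 moves from B1 to C7, which means H1-C7 forms, B1-H1 breaks and C7-O4 drops to a single bond. On the product side the formal charges are gone, and O4 stands between C7 and B1.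

The forecaster expected the shift to run readily, since donor and acceptor would be held in close contact and the charge separation would be relieved as the hydride moved. It reasoned that the phenoxy oxygen would make C7 a bit more electrophilic and would trim the barrier slightly. The forecaster judged that the branching next to C7 would add little and that no conjugation at the aldehyde would hold the reactant back. From this the forecaster inferred a figure for the free energy barrier above the complex.

The forecaster argued that the step should be strongly exothermic, since two strong bonds would be gained at the cost of a weak dative complex, a tally that mistakenly leaves out the loss of the B1-H1 bond and the C7-O4 π bond. It reasoned that the transition state should therefore not lie late. The forecaster pictured the geometry as forcing H1 roughly midway between B1 and C7. The B1-H1 bond would be stretched at the saddle point, and the new H1-C7 bond would still be long. The forecaster concluded that the transition state would be central.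

Now the optimised path itself. The path has a single stage.

Start with the bond that has to break. The optimised structure at the start has B1-H1 measuring 1.22 Å at the reactant end of the path, and the saddle point shows B1-H1 measuring 1.25 Å at the transition state. The forecast of 1.38 Å for B1-H1 came out 0.13 Å too long.

Next the bond that has to form, seen from the product side. The optimised structure there has H1-C7 measuring 1.10 Å at the product end of the path, and the saddle point has H1-C7 measuring 2.03 Å at the transition state. The forecast of 1.42 Å for H1-C7 came out 0.61 Å too short.

Then the electrons. Charges are IAO charges and bond orders are Wiberg bond orders in the IAO basis, at B3LYP-D3(BJ)/def2-SVP. The pair for boron is -0.25 e on B1 at the reactant end of the path and -0.19 e on B1 at the transition state. The pair for the migrating atom is -0.05 e on H1 at the reactant end of the path and -0.02 e on H1 at the transition state. The pair for the carbonyl carbon is 0.27 e on C7 at the reactant end of the path and 0.30 e on C7 at the transition state.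

On to the bonds at the saddle point. The two bonds on the migrating atom come out with an H1-C7 bond order of 0.08 and a B1-H1 bond order of 0.85. Around the oxygen, the same structure has a C7-O4 bond order of 1.50 and a B1-O4 bond order of 0.57.

How far have the two bonds on the migrating atom come? H1-C7 has made 9% of its change in bond order, and B1-H1 has made 14% of its change in bond order. The two forming and breaking bonds have made 11% of their change in bond order on average, with a synchronicity of 0.77 at the transition state. The blind forecast that the transition state would be central does not hold: this is an early transition state.

Energies next. The setting, unless another is named: free energy (low modes after Grimme, 1 atm), ωB97M-V/def2-TZVP//B3LYP-D3(BJ)/def2-SVP, the gas phase, with a barrier measured from the reactant at its lowest located minimum. Between the two ends of the step, the calculation has a reaction energy of -36.9 kcal/mol at ωB97M-V/def2-TZVP//B3LYP-D3(BJ)/def2-SVP in the gas phase, in free energy (low modes after Grimme, 1 atm), between the reactant and the product, each at its lowest located minimum.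

Two checks on the surroundings come in here. At B3LYP-D3(BJ)/def2-SVP, in electronic energy, the SMD (solvation model based on density) continuum model of toluene in place of the gas phase raises the barrier, counted from the reactant at its lowest located minimum, by 1.6 kcal/mol. At B3LYP-D3(BJ)/def2-SVP, in electronic energy, the SMD (solvation model based on density) continuum model of acetonitrile in place of the gas phase raises the barrier, counted from the reactant at its lowest located minimum, by 3.6 kcal/mol.

Last, the height of the barrier itself. Keeping the structures of the saddle point and of the minima on both sides as B3LYP-D3(BJ)/def2-SVP gave them, the barrier in free energy (low modes after Grimme, 1 atm) above the reactant at its lowest located minimum in the gas phase is 14.8 kcal/mol at B3LYP-D3(BJ)/def2-SVP, 14.5 kcal/mol at B3LYP-D3(BJ)/6-31G(d), 14.1 kcal/mol at B3LYP-D3(BJ)/def2-TZVP, 13.0 kcal/mol at M06-2X/6-311+G(d,p) and 13.2 kcal/mol at ωB97M-V/def2-TZVP. The blind forecast of 8.0 kcal/mol for the barrier in free energy (low modes after Grimme, 1 atm) above the reactant at its lowest located minimum at ωB97M-V/def2-TZVP//B3LYP-D3(BJ)/def2-SVP in the gas phase came out 5.2 kcal/mol too low.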